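Here is the problem on the board: `O=[C:5]1[O:3][CH2:9][O:7][CH2:1]1>>[O:3]=[CH2:9].O=[CH:5][CH:1]=[O:7]`. How high is the barrier above the reactant, and where does the transition state lie between the two sides? We want the answer in the following convention. The saddle point and the energies at ωB97X-D3/def2-TZVP are those of the data set of Grambow, Pattanaik and Green: enthalpies in the gas phase, each side as the set optimised it, the molecules of a side together as one complex. The set checked that the motion of the imaginary mode fits the bonds that change and reports no path followed down from the saddle point. Bond orders (Wiberg, IAO basis) and IAO charges are ours, at B3LYP-D3(BJ)/def2-SVP on the set's geometries, as is any energy named at that level.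

We read the structures. The reactant `O=[C:5]1[CH2:1][O:7][CH2:9][O:3]1` is a five-membered ring that holds a carbonyl carbon C5, the ring oxygen O3, the methylene C9, the second ring oxygen O7 and the carbon C1, which carries H1. On the product side we find `[CH2:9]=[O:3]` and `O=[CH:5][CH:1]=[O:7]`. So C5-O3 breaks and O7-C9 breaks, which cuts O3 and C9 out of the ring, while C9-O3 rises to a double bond and C1-O7 rises to a double bond. The hydrogen changes its carbon: C1-H1 breaks and C5-H1 forms.

What does the saddle point look like? The reacting atoms form a ring of six atoms there, and the optimised structure has 1.21 Å for C5-H1 and 1.83 Å for C1-H1 and 1.54 Å for O7-C9 and 1.54 Å for C5-O3 at the transition state. How far has the hydrogen shift come, set against the two ring cleavages? In bond orders, C5-H1 has made 73% of its change in bond order, and C1-H1 has made 82% of its change in bond order. For the ring bonds, O7-C9 has made 25% of its change in bond order, and C5-O3 has made 36% of its change in bond order. On the hydrogen against the ring: at the transition state, C5-O3 is less advanced than C5-H1, and at the transition state, O7-C9 is less advanced than C1-H1. How evenly do the bonds share the change? We get a synchronicity of 0.71 at the transition state, and the four forming and breaking bonds have made 54% of their change in bond order on average at the transition state. On the position, the transition state is central.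

How high is the climb? The calculation finds a barrier above the reactant that comes to 71.7 kcal/mol. And the balance of the whole reaction? Here we have a reaction energy that comes to 34.6 kcal/mol. For the way back there is a reverse barrier of 37.1 kcal/mol above the products' complex.

In short: a barrier of 71.7 kcal/mol above the reactant at ωB97X-D3/def2-TZVP; a central transition state.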